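On the benzene ring of `CCC(=O)c1cccc[c:2]1[O:7][C:5](SC)=[S:4]`, the reacting carbon C2 carries oxygen O7, and the ring carbon next to C2 carries a propanoyl group, a ketone whose carbonyl carbon is joined directly to the ring. The product as drawn is `CCC(=O)c1cccc[c:2]1[S:4][C:5](SC)=[O:7]`. As drawn, from left to right, this step is a 1,3 shift of an aryl group from oxygen to sulfur in O-aryl thiono compounds.

The reactant is a dithiocarbonate. O7 links C2 to the central carbon C5, and C5 carries a double bond to sulfur S4 and a single bond to the sulfur of a methylthio group. C2 is an aromatic carbon without hydrogen, bonded to its two ring neighbours and to O7, while S4 is a terminal atom, bonded to C5 alone. The product is also a dithiocarbonate, but its central carbon has a different set of bonds: S4 links C2 to C5, and O7 is the terminal atom, bonded to C5 alone. C5 therefore carries two single bonds to sulfur, one to S4 and one to the methylthio sulfur, and a double bond to oxygen. The new bond on the product side is C2-S4, and the bond that is gone is C2-O7. O7-C5 rises to a double bond, and C5-S4 drops to a single bond. The four atoms C2, O7, C5 and S4 are those whose bonds differ between the two drawings.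

The comparison is of electronic energies in the gas phase; by reaction energy is meant the difference between the reactant and the product, each at its lowest located minimum; both levels are run on one set of geometries, from B3LYP-D3(BJ)/def2-SVP. For this step the calculation gives a reaction energy of -11.5 kcal/mol at M06-2X/def2-TZVP and of -12.7 kcal/mol at ωB97M-V/def2-TZVP: the reaction energy shifts by -1.2 kcal/mol. In this class, with 253 steps counted, the median shift is -1.2 kcal/mol, with eight of ten between -1.5 kcal/mol and -1.1 kcal/mol; this step is among those counted and lies inside that span. On a further step of the class, its reaction energy at M06-2X/def2-TZVP less 1.2 kcal/mol stands for the one at ωB97M-V/def2-TZVP; 0.3 kcal/mol is the margin, as far as that span reaches from the median; such a margin covers the move from one level to the other and says nothing of the error left at the second. On this step -11.5 kcal/mol less 1.2 kcal/mol gives -12.7 kcal/mol, which is the value computed at ωB97M-V/def2-TZVP to the tenth; without the median shift the two values lie 1.2 kcal/mol apart.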